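`CC[N:5]=[N+:3]=[N-:9].N#CC[C:4]1=[CH:1]CCCC1`

Five atoms make up the ring in which the bonds change: N5, N3 and N9 of `CC[N:5]=[N+:3]=[N-:9]`, and C4 and C1 of `N#CC[C:4]1=[CH:1]CCCC1`. N5 carries the ethyl group and N9 is the terminal nitrogen. C4 carries the cyanomethyl group and C1 carries a hydrogen. The double bond C1-C4 lies in a ring of six carbons.

Which nitrogen goes to which carbon? Two answers can be drawn. One path joins the cyanomethyl-bearing carbon to the terminal nitrogen: `CC[N:5]=[N+:3]=[N-:9].N#CC[C:4]1=[CH:1]CCCC1>>CC[N:5]1[N:3]=[N:9][C@:4]2(CC#N)CCCC[C@H:1]12`. Its new bonds are N5-C1 and N9-C4. The other path joins that carbon to the substituted nitrogen: `CC[N:5]=[N+:3]=[N-:9].N#CC[C:4]1=[CH:1]CCCC1>>CC[N:5]1[N:3]=[N:9][C@@H:1]2CCCC[C@:4]12CC#N`. Its new bonds are N5-C4 and N9-C1. On both paths C1-C4 drops to a single bond and N5-N3 drops to a single bond, while N3 takes no new bond to carbon. In `CC[N:5]1[N:3]=[N:9][C@:4]2(CC#N)CCCC[C@H:1]12` N5, with its ethyl group, is bonded to C1, which carries a hydrogen. In `CC[N:5]1[N:3]=[N:9][C@@H:1]2CCCC[C@@:4]21CC#N` N5 is bonded to C4, which carries the cyanomethyl group.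

Two things are open. How far have the new bonds come at each transition state? And what barrier does each path have?

The bonds come up for the opening question, and by bond order is meant the Wiberg bond order in the IAO basis, at B3LYP-D3(BJ)/def2-SVP. How far have N5-C1 and N9-C4 come? N5-C1 stands at 36% of its change in bond order at the transition state of the cyanomethyl-bearing carbon at terminal nitrogen path, and N9-C4 stands at 38% of its change in bond order. On average the two forming bonds stand at 37% of their change in bond order.

And N5-C4 and N9-C1, on the other path? N5-C4 stands at 34% of its change in bond order at the transition state of the cyanomethyl-bearing carbon at substituted nitrogen path, and N9-C1 stands at 42% of its change in bond order. On average the two forming bonds stand at 38% of their change in bond order.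

Now the barriers, and unless the sentence names something else, read every energy as electronic energy at ωB97M-V/def2-TZVP on geometries from B3LYP-D3(BJ)/def2-SVP in the gas phase and every barrier as measured from the separated molecules. In the calculation, the barrier in electronic energy above the separated molecules at ωB97M-V/def2-TZVP//B3LYP-D3(BJ)/def2-SVP in the gas phase on the cyanomethyl-bearing carbon at substituted nitrogen path, 20.4 kcal/mol, and that on the cyanomethyl-bearing carbon at terminal nitrogen path, 20.5 kcal/mol, are about the same.

Does that gap separate the two paths? The barrier in electronic energy above the separated molecules at ωB97M-V/def2-TZVP//B3LYP-D3(BJ)/def2-SVP in the gas phase of the cyanomethyl-bearing carbon at terminal nitrogen path and that of the cyanomethyl-bearing carbon at substituted nitrogen path lie 0.1 kcal/mol apart, which counts as about the same. The cyanomethyl-bearing carbon at substituted nitrogen path and the cyanomethyl-bearing carbon at terminal nitrogen path lie too close to name a winner.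

Do the transition states differ in how far the forming bonds have come on average? The mean share of their change in bond order that the two forming bonds have made at the transition state of the cyanomethyl-bearing carbon at substituted nitrogen path, 38%, and that at the transition state of the cyanomethyl-bearing carbon at terminal nitrogen path, 37%, are about the same.

Do the two bonds of each pair keep pace with each other to the same degree? The synchronicity at the transition state of the cyanomethyl-bearing carbon at terminal nitrogen path, 0.97, is larger than that at the transition state of the cyanomethyl-bearing carbon at substituted nitrogen path, 0.90.

Where do the transition states stand along their paths? The transition state is early in both paths.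

What do the two products come to, measured against the starting molecules? The reaction energy in electronic energy between the separate, relaxed molecules of the two sides at ωB97M-V/def2-TZVP//B3LYP-D3(BJ)/def2-SVP in the gas phase on the cyanomethyl-bearing carbon at terminal nitrogen path, -33.1 kcal/mol, is lower than that on the cyanomethyl-bearing carbon at substituted nitrogen path, -31.0 kcal/mol.

One question remains: what barriers does the method of the geometries itself give? The barrier in electronic energy above the separated molecules at B3LYP-D3(BJ)/def2-SVP in the gas phase on the cyanomethyl-bearing carbon at substituted nitrogen path, 13.6 kcal/mol, and that on the cyanomethyl-bearing carbon at terminal nitrogen path, 13.3 kcal/mol, are about the same.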